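A: The step as drawn is `CO[C:4](=O)[CH-:9][N+:6](C)(C)[C@H:7](CC#N)[CH:1]=[CH2:5]>>CO[C:4](=O)[C@H:9]([CH2:5]/[CH:1]=[CH:7]/CC#N)[N:6](C)C`. On the left, C9 bears the ester group and a formal negative charge. It is bonded to N6, which bears two methyl groups and a formal positive charge. N6 is also bonded to C7, and C7 holds a cyanomethyl group and the vinyl group made of C1 and C5.

B: Which bonds change on the way to the right-hand side?

A: C5-C9 forms and C7-N6 breaks. C5-C1 drops to a single bond, and C1-C7 rises to a double bond. N6 is neutral on the right and stays bonded to C9.

B: What class of step is that?

A: As drawn, from left to right, this step is a [2,3]-sigmatropic rearrangement of an allylic sulfonium or ammonium ylide.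

B: Which structures were optimised?

A: The saddle point and the minima on both sides, at B3LYP-D3(BJ)/def2-SVP in the gas phase. Every other level is a single point on those geometries.

B: How high is the barrier at each level, and how far apart do the values lie? Begin with the level of the geometry.

A: Here the level is B3LYP-D3(BJ)/def2-SVP in the gas phase, energies are told in electronic energy and a barrier is measured from the reactant at its lowest located minimum, save where something else is named. The calculation gives a barrier that comes to 8.6 kcal/mol above the reactant at its lowest located minimum, in electronic energy at B3LYP-D3(BJ)/def2-SVP in the gas phase.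

B: What comes from B3LYP/def2-SVP?

A: That single point yields a barrier that comes to 8.6 kcal/mol above the reactant at its lowest located minimum, in electronic energy at B3LYP/def2-SVP//B3LYP-D3(BJ)/def2-SVP in the gas phase.

B: Now another basis set, B3LYP-D3(BJ)/6-31G(d).

A: Here we have a barrier that comes to 8.8 kcal/mol above the reactant at its lowest located minimum, in electronic energy at B3LYP-D3(BJ)/6-31G(d)//B3LYP-D3(BJ)/def2-SVP in the gas phase.

B: Then another functional, PBE0-D3(BJ)/def2-SVP.

A: It returns a barrier that comes to 10.8 kcal/mol above the reactant at its lowest located minimum, in electronic energy at PBE0-D3(BJ)/def2-SVP//B3LYP-D3(BJ)/def2-SVP in the gas phase.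

B: And ωB97M-V/def2-TZVP, where functional and basis set both differ?

A: This one has a barrier that comes to 13.9 kcal/mol above the reactant at its lowest located minimum, in electronic energy at ωB97M-V/def2-TZVP//B3LYP-D3(BJ)/def2-SVP in the gas phase.

B: What do these levels give for the whole step, from the left-hand side to the right?

A: We start from a reaction energy that comes to -38.2 kcal/mol between the reactant and the product, each at its lowest located minimum, in electronic energy at B3LYP-D3(BJ)/def2-SVP in the gas phase. Next comes a reaction energy that comes to -43.0 kcal/mol between the reactant and the product, each at its lowest located minimum, in electronic energy at B3LYP/def2-SVP//B3LYP-D3(BJ)/def2-SVP in the gas phase. Then stands a reaction energy that comes to -38.3 kcal/mol between the reactant and the product, each at its lowest located minimum, in electronic energy at B3LYP-D3(BJ)/6-31G(d)//B3LYP-D3(BJ)/def2-SVP in the gas phase. The fourth entry is a reaction energy that comes to -39.2 kcal/mol between the reactant and the product, each at its lowest located minimum, in electronic energy at PBE0-D3(BJ)/def2-SVP//B3LYP-D3(BJ)/def2-SVP in the gas phase. The list closes with a reaction energy that comes to -38.0 kcal/mol between the reactant and the product, each at its lowest located minimum, in electronic energy at ωB97M-V/def2-TZVP//B3LYP-D3(BJ)/def2-SVP in the gas phase.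

B: Back to the barrier. How far does each single point lie from the level of the geometry? Take them in the same order.

A: Set against B3LYP-D3(BJ)/def2-SVP, B3LYP/def2-SVP//B3LYP-D3(BJ)/def2-SVP moves the barrier, counted from the reactant at its lowest located minimum, by 0.0 kcal/mol: the two values count as about the same; both barriers are in electronic energy in the gas phase.

B: And with the other basis set?

A: Set against B3LYP-D3(BJ)/def2-SVP, B3LYP-D3(BJ)/6-31G(d)//B3LYP-D3(BJ)/def2-SVP moves the barrier, counted from the reactant at its lowest located minimum, by 0.2 kcal/mol: the two values count as about the same; both barriers are in electronic energy in the gas phase.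

B: The next functional?

A: Set against B3LYP-D3(BJ)/def2-SVP, PBE0-D3(BJ)/def2-SVP//B3LYP-D3(BJ)/def2-SVP raises the barrier, counted from the reactant at its lowest located minimum, by 2.2 kcal/mol; both barriers are in electronic energy in the gas phase.

B: And the last level on our list?

A: Set against B3LYP-D3(BJ)/def2-SVP, ωB97M-V/def2-TZVP//B3LYP-D3(BJ)/def2-SVP raises the barrier, counted from the reactant at its lowest located minimum, by 5.3 kcal/mol; both barriers are in electronic energy in the gas phase.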